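In the alkyne `CC(C)(C1OCCO1)[C:1]#[CH:9]`, the internal carbon C1 is bonded to a carbon that bears two methyl groups and an acetal ring of five atoms, two of them oxygen, while the terminal carbon C9 carries one hydrogen. In the sulfenic acid `C[S:5][OH:4]`, S5 bears a methyl group and O4, and O4 bears H4. The reaction as drawn is `CC(C)(C1OCCO1)[C:1]#[CH:9].C[S:5][OH:4]>>CC(C)(C1OCCO1)/[CH:1]=[CH:9]/[S@:5](C)=[O:4]`. The step drawn here, read from left to right, is a syn addition of a sulfenic acid to an alkyne over five centres, giving the vinyl sulfoxide. Two bonds form, C1-H4 and C9-S5, and one breaks, O4-H4: H4 passes from O4 to the internal carbon C1, while S5 attaches to the terminal carbon C9. The C1-C9 triple bond of the alkyne becomes a double bond in `C[S@:5](=[O:4])/[CH:9]=[CH:1]/C(C)(C)C1OCCO1`. There, C1 carries the former H4 and the carbon bearing the two methyl groups, and C9 carries S5 and its own hydrogen, with S5 and that carbon drawn trans across the double bond. O4 is drawn doubly bonded to S5, and S5 is drawn as a stereocentre. Every barrier here is an electronic energy at B3LYP-D3(BJ)/def2-SVP; nothing was optimised in a solvent model: the gas-phase geometries are kept, and the energy in such a model is computed on them as they are; barriers are heights above the separated molecules. From the gas phase to a conductor-like polarizable continuum model of acetonitrile this step's barrier goes from 6.3 kcal/mol to 9.9 kcal/mol, a shift of +3.6 kcal/mol with the change of medium. With 338 steps of this class counted, a median shift of +3.0 kcal/mol is found, and a span of +2.3 kcal/mol to +3.7 kcal/mol for eight of ten; this step is one of the counted; it lies within that span. If a further step of this class is in question, the estimate of the barrier in the conductor-like model of acetonitrile is the value in the gas phase plus 3.0 kcal/mol; the margin that goes with the estimate is 0.7 kcal/mol (so far does the span reach from its median); the margin tells how well the one medium's barrier can stand in for the other's, nothing on the continuum model's accuracy. Carried out on this step, the rule gives 6.3 kcal/mol plus 3.0 kcal/mol, that is 9.3 kcal/mol; the barrier computed in the conductor-like model of acetonitrile is 9.9 kcal/mol; the gap, 0.6 kcal/mol, lies inside the margin; the barrier in the gas phase, left as it is, lies 3.6 kcal/mol from the value computed in the conductor-like model of acetonitrile. On the same geometries the more reliable ωB97M-V/def2-TZVP gives this step a gas-phase barrier of 13.3 kcal/mol.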